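Which bonds have to be made and broken between the labelled atoms in `C/[N:1]=[CH:4]/[C:5](C1OCCO1)=[N+:7]=[N-:9]>>C[n:1]1[cH:4][c:5](C2OCCO2)[n:7][n:9]1`, and what sits at those atoms on each side?

As drawn, from left to right, this step is a ring closure of an alpha-diazoimine to a 1,2,3-triazole.

N1-N9 is the one new bond on the product side, and it joins the imine nitrogen to the terminal nitrogen of the diazo group. Both sides hold the same atoms, and no bond of the reactant is gone outright. The reactant is a single molecule, an imine whose carbon C4 is bonded to the diazo carbon C5. N1 carries a methyl group, and a double bond joins it to C4. C4 carries one hydrogen. C5 carries a dioxolane ring, attached through the ring carbon that stands between the two oxygens. N7 is the central nitrogen of the diazo group and bears the formal positive charge; N9 is its end and bears the formal negative charge. The product is a single neutral molecule, a five-membered ring of three nitrogens and two carbons, closed by the new bond. In a Kekulé drawing of that ring, N1-C4 and C5-N7 drop to single bonds and C4-C5 rises to a double bond. The formal charges on N7 and N9 are gone on the product side.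

Energies, geometries and harmonic frequencies alike come from B3LYP-D3(BJ)/def2-SVP, gas phase; in this class one molecule becomes another; the two reaction energies told here are taken between the reactant and the product, each at its lowest located minimum, as the product side's energy less the reactant side's.

This step has an electronic reaction energy of -22.2 kcal/mol; with zero-point energy it stands at -19.9 kcal/mol: a correction of +2.3 kcal/mol.

Every vibration keeps some energy even at absolute zero, its zero-point energy; no molecule is gained or lost here, so the correction reflects stiffer or softer vibrations, not more or fewer of them.

Over 14,077 computed steps of every class in which one molecule becomes another (up to 26 non-hydrogen atoms), 0.0 kcal/mol is the median correction, and from -0.9 kcal/mol to +1.8 kcal/mol lie four in five; without a class to go by, the estimate is the electronic reaction energy itself, give or take 1.8 kcal/mol.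

Narrowed to this class (92 counted steps) the median correction is +2.1 kcal/mol and four in five fall between +1.8 kcal/mol and +2.5 kcal/mol; this step's own correction lies inside that range.

The reaction energy with zero-point energy of a further step of this class is estimated by its electronic reaction energy plus 2.1 kcal/mol, the margin being 0.4 kcal/mol (how far that range reaches from its median); both margins are on the correction between the two kinds of energy, neither on the level's own error.

Here the rule by the count of molecules leaves -22.2 kcal/mol as it stands, and the calculation gives -19.9 kcal/mol: a gap of 2.3 kcal/mol, outside that rule's margin of 1.8 kcal/mol.

With the class's median instead, -22.2 kcal/mol plus 2.1 kcal/mol makes -20.1 kcal/mol, 0.2 kcal/mol away from the computed -19.9 kcal/mol, inside the class's margin of 0.4 kcal/mol; the nearer estimate is the class's.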